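Look at the drawing with me and start with the groups around the reacting atoms: `CO[C:7]1=[C:2](Cl)[C@@H:5]2CC[C@H:6]1[C:8]2=[O:1]>>CO[C:7]1=[CH:6]CC[CH:5]=[C:2]1Cl.[C-:8]#[O+:1]`. As drawn, from left to right, this step is a cheletropic loss of carbon monoxide from a cyclic ketone to a diene. What do you see at C8? It is the carbonyl carbon, double-bonded to O1, and it bridges C5 and C6. Each of those two ring carbons carries one hydrogen, and a chain of two methylene groups links them. What else is bonded to them? C5 is bonded to C2, which bears the chlorine; C6 is bonded to C7, which bears the methoxy group; and C2 and C7 share the double bond of the reactant. Now read the right-hand side. There you find two molecules: carbon monoxide, with C8 and O1 drawn triple-bonded and carrying the formal charges minus and plus, and a six-membered ring with two carbon-carbon double bonds. Which bonds are gone? C5-C8 and C6-C8 break, and C8 has no carbon partner on the product side. Which are new? No new pair of atoms is joined: C5-C2 rises to a double bond, C7-C6 rises to a double bond, and C2-C7 drops to a single bond. The two levels differ in how the energy is computed, not in the structures: the geometries are those of B3LYP-D3(BJ)/def2-SVP; a reaction energy is the difference between the separate, relaxed molecules of the two sides; electronic energies in the gas phase are used throughout. This step's reaction energy reads 3.4 kcal/mol at M06-2X/def2-TZVP and 5.8 kcal/mol at ωB97M-V/def2-TZVP: the reaction energy shifts by +2.4 kcal/mol. For this class (454 counted steps), the median shift is +1.8 kcal/mol, with eight of ten between +1.0 kcal/mol and +2.6 kcal/mol; among those counted, this step lies inside that span. For a further step in this class, the estimate of the reaction energy at ωB97M-V/def2-TZVP is the value at M06-2X/def2-TZVP plus 1.8 kcal/mol, with a margin of 0.8 kcal/mol, that span's farthest reach from its median; it is the shift's spread that the margin measures: how near either level comes to the true value is another matter. On this step: 3.4 kcal/mol plus 1.8 kcal/mol gives 5.2 kcal/mol; the value computed at ωB97M-V/def2-TZVP is 5.8 kcal/mol; the two values lie 0.6 kcal/mol apart, inside the margin.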